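The ring in which the bonds change holds five reacting atoms at the saddle point of this reaction: `[N-:6]=[N+:5]=[O:9].C[C:3]#[C:8]Cc1ccccc1>>C[c:3]1[n:6][n:5][o:9][c:8]1Cc1ccccc1`.

The step drawn here, read from left to right, is a 1,3-dipolar cycloaddition of nitrous oxide to an alkyne.

What are the two molecules? `[N-:6]=[N+:5]=[O:9]` is a chain of three atoms, N6, N5 and O9, joined by two double bonds, with a negative formal charge on N6 and a positive formal charge on N5. The alkyne `C[C:3]#[C:8]Cc1ccccc1` has its triple bond between C3 and C8. C3 bears a methyl group, and C8 bears a methylene group that carries a phenyl ring.

Which bonds are new, and which lose order? The two ends of the chain bond to the two alkyne carbons: O9-C8 forms, and N6-C3 forms, in the same step. O9-N5 drops to a single bond, and C8-C3 drops to a double bond.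

What does the product hold that the reactants lack? The new feature of `C[c:3]1[n:6][n:5][o:9][c:8]1Cc1ccccc1` is an uncharged five-membered ring of two carbons, two nitrogens and one oxygen, in which C3 bears the methyl group and C8 bears the benzyl group.

The two barriers are taken from the separated molecules; one level serves throughout, B3LYP-D3(BJ)/def2-SVP, for geometries and harmonic frequencies too; free energies are for ideal gases at 1 atm each, 298.15 K; in this class two molecules meet at the saddle point. Zero-point energy, thermal enthalpy and entropy all change on the way up; the first two changes, and minus the temperature times the third, make the electronic barrier a free energy of activation. This step has an electronic barrier of 23.3 kcal/mol; in free energy it stands at 34.3 kcal/mol: a correction of +11.0 kcal/mol. The entropy term alone comes to +10.9 kcal/mol: at the saddle point two molecules move as one unit, and free motion has turned into vibration. Counted over 119 of the class's steps, the correction has a median of +11.0 kcal/mol; the middle four fifths reach from +10.5 kcal/mol to +12.3 kcal/mol; the step told here lies inside that range. Add 11.0 kcal/mol to a further step's electronic barrier to estimate its barrier in free energy; of the class's counted steps at least four in five lay within the margin, 1.3 kcal/mol. 23.3 kcal/mol plus 11.0 kcal/mol makes 34.3 kcal/mol; computed: 34.3 kcal/mol; the gap, 0.0 kcal/mol, lies inside the margin.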